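Faced with `N1CC[N:6](CC1)Cc1c(on[n+]1-c1ccc(cc1)C)[O-].C[CH2:3][Br:2]>>[O-]c1on[n+](-c2ccc(cc2)C)c1C[N+:6]1(CCNCC1)[CH2:3]C.[Br-:2]`, the forecaster thought at once of charge. What happens here is a displacement of halide from an alkyl halide by a tertiary amine. N6 is a ring nitrogen bonded to three carbons, one of them the methylene that links it to the five-membered ring. C3 is the methylene carbon of the bromoethane and bears Br2. N6-C3 forms and C3-Br2 breaks.

The forecaster reasoned that two neutral partners would give an ammonium centre and a bromide ion, so charge would have to separate. It expected only the substrate itself to be able to stabilise that separation. It therefore expected a high barrier and a late transition state. The forecaster judged that the two ring carbons and the methylene arm on N6 should raise the barrier, and that the methyl group on C3 should do so as well. Against this, it reasoned that the negatively charged exocyclic oxygen should stabilise the growing positive charge on N6. The forecaster expected the cationic ring and its tolyl group to attract the departing bromide, and it thought the weak carbon-bromine bond should help too. The forecaster concluded that these internal effects should bring the barrier noticeably below that of a simple trialkylamine. It expected the late character to stretch C3-Br2 beyond its normal length. It expected N6-C3 to be fairly short but clearly longer than a finished ammonium bond, and it reasoned that the nitrogen would stay somewhat back.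

Now for the calculated numbers. A neural network potential named OrbMol v2 gave the energies and structures. The zero is the complex of both partners, in gas-phase free energy (Grimme's treatment of low modes, at 298 K and 1 atm), except where stated.

How high is the step? The computation gives a barrier of 26.5 kcal/mol. The blind forecast of 27.0 kcal/mol for the barrier ended up 0.5 kcal/mol too high. The path started from one starting conformer.

Next comes the geometry around the reacting carbon. GFN2-xTB provided both the charges and the Wiberg bond orders. The three reacting atoms at the transition state form an angle N6-C3-Br2 of 162° in the transition state. The two changing bonds there carry a bond order of 0.30 for N6-C3 at the saddle point and a bond order of 0.59 for C3-Br2. By these bond orders, the transition state lies earlier than the forecaster expected.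

On the bromine side, the reactants have C3-Br2 of length 1.96 Å at the reactant end. The optimised saddle point shows C3-Br2 measuring 2.47 Å at the saddle point. The guess of 2.52 Å for C3-Br2 lay 0.05 Å too long.

On the nitrogen side, the product has N6-C3 of length 1.51 Å at the end of the path. The saddle point shows N6-C3 measuring 2.07 Å at the saddle. The guess of 2.05 Å for N6-C3 ended up 0.02 Å too short. The potential approximates ωB97M-V with def2-TZVPD.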